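In `CO[C:8]1=[C:1]([Si](C)(C)C)[CH2:5][S:9](=O)(=O)[CH2:3]1>>CO[C:8]([C:1]([Si](C)(C)C)=[CH2:5])=[CH2:3].O=[S:9]=O` the bonds that have to be broken are C5-S9 and C3-S9, the two links that tie the sulfur to the carbon skeleton, and no pair of atoms that stood apart in the starting material has to be joined. The starting material is a sulfone: a five-membered ring of four carbons and one sulfur, with one carbon-carbon double bond in the ring and two oxygen atoms double-bonded to the sulfur. S9 sits between two methylene groups, C5 and C3. C5 is joined to C1 and C3 to C8, and the ring double bond runs between C1 and C8. C1 carries a trimethylsilyl group and C8 a methoxy group, attached through its oxygen. S9 leaves as sulfur dioxide. The ring opens to a chain of four carbons with two double bonds: C5-C1 rises to a double bond, C8-C3 rises to a double bond and C1-C8 drops to a single bond. C5 and C3 now stand at the two ends of that chain, each as a methylene end.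

Of this reaction's class 34 reactions are computed by us and summarised on a card (the numbers of one class's reactions, counted together); each is, as drawn, a cheletropic loss of sulfur dioxide from a 3-sulfolene to a diene; they all start from a 3,4-disubstituted 3-sulfolene with a chloro, methoxy, methoxycarbonyl or trifluoromethyl group on a double-bond carbon of the ring; each holds 9 to 13 non-hydrogen atoms in all. Among the card's reactions the group on the other double-bond carbon changes. A barrier counts from the minimum at the reactant end of the path; all energies are electronic, at ωB97M-V/def2-TZVP//B3LYP-D3(BJ)/def2-SVP in the gas phase. The card's barriers have a median of 33.9 kcal/mol; eight of ten lie between 30.8 kcal/mol and 35.3 kcal/mol. With each member left out in turn, the median of the others misses its barrier by 1.7 kcal/mol on the mean and comes within two kcal/mol for 68% of them. For this reaction, left out of the count, the card says 34.0 kcal/mol. Computed for this reaction itself, the barrier is 30.6 kcal/mol. Among the card's barriers this one lies under the lower end of the span that holds eight of ten. By 3.4 kcal/mol the estimate is too high: a miss larger than the card's mean error, 1.7 kcal/mol. The card tells the two breaking bonds by their length: in each of its reactions the shorter one and the longer one; at the saddle point, for the shorter breaking bond (C3-S9 here) eight of ten of the card's reactions have 2.07 Å to 2.23 Å, the card estimates 2.20 Å, and the calculation gives 2.10 Å; for the longer breaking bond (C5-S9 here) eight of ten of the card's reactions have 2.36 Å to 2.42 Å, the card estimates 2.40 Å, and the calculation gives 2.38 Å.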